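`COC[CH:1]=[CH2:7].N#Cc1cccc([C:2](=[O:6])[O:8][OH:9])c1`

What happens to the oxygen transfer from a peracid to a terminal alkene when the group on C1 is changed from methoxymethyl to pentafluoroethyl?

Start with what the drawing shows. The methoxymethyl member runs as `COC[CH:1]=[CH2:7].N#Cc1cccc([C:2](=[O:6])[O:8][OH:9])c1>>COC[C@@H:1]1[CH2:7][O:9]1.N#Cc1cccc([C:2]([OH:6])=[O:8])c1`. The pentafluoroethyl member has `[CH2:7]=[CH:1]C(F)(F)C(F)(F)F` in place of `[CH2:7]=[CH:1]COC`, with the same peracid `N#Cc1cccc([C:2](=[O:6])[O:8][OH:9])c1`. C1 and C7 are the two alkene carbons, and each forms a new bond to O9, the outer peroxide oxygen. C7-C1 drops to a single bond. The alkene ends as a three-membered ring holding one oxygen. O9-O8 breaks, and H9 leaves O9 and forms H9-O6. C2-O6 drops to a single bond, C2-O8 rises to a double bond, and the peracid ends as a carboxylic acid. The varied group sits directly on C1, a reacting atom, and C7 is a methylene end.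

From the structures alone, the forecaster pictured a peracid oxygen that would accept electron density from the pi bond. It reasoned that the barrier would depend mainly on how electron-rich the double bond was. The forecaster argued that a methoxymethyl group would act close to an ordinary alkyl group. A pentafluoroethyl group on C1 would draw electron density strongly from the alkene and leave it much less nucleophilic. The forecaster expected the methoxymethyl member to have the lower barrier and put a figure on the gap between the two.

Unless something else is named, an energy here is an electronic energy at ωB97M-V/def2-TZVP on geometries from B3LYP-D3(BJ)/def2-SVP in the gas phase, and a barrier is counted from the separated molecules. The blind forecast that the methoxymethyl member would have the lower barrier holds: the barrier in electronic energy above the separated molecules at ωB97M-V/def2-TZVP//B3LYP-D3(BJ)/def2-SVP in the gas phase for the methoxymethyl member, 21.5 kcal/mol, is lower than that for the pentafluoroethyl member, 27.8 kcal/mol. On the size of the gap, the blind forecast of 4.0 kcal/mol for the gap by which the methoxymethyl member would lie below the other, both barriers taken in electronic energy above the separated molecules at ωB97M-V/def2-TZVP//B3LYP-D3(BJ)/def2-SVP in the gas phase, came out 2.3 kcal/mol too small. In the calculation, the barrier in electronic energy above the separated molecules at ωB97M-V/def2-TZVP//B3LYP-D3(BJ)/def2-SVP in the gas phase of the methoxymethyl member lies 6.3 kcal/mol below that of the pentafluoroethyl member.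

Now the transition states. By bond order is meant the Wiberg bond order in the IAO basis, by charge the IAO charge, at B3LYP-D3(BJ)/def2-SVP. The transition state is early in both members.

Start at C1, which carries the changed group. At the transition state of the methoxymethyl member, C1-O9 is further along than O9-H9, and at the transition state of the pentafluoroethyl member, C1-O9 is further along than O9-H9. C1-O9 is further along than H9-O6 at the transition state of the pentafluoroethyl member.

Then comes the bond at the methylene end. At the transition state of the methoxymethyl member, O9-H9 is less advanced than C7-O9, and at the transition state of the pentafluoroethyl member, O9-H9 is less advanced than C7-O9. At the transition state of the methoxymethyl member, C7-O9 is further along than H9-O6, and at the transition state of the pentafluoroethyl member, C7-O9 is further along than H9-O6. C7-O9 and C1-O9 are about equally far along at the transition state of the pentafluoroethyl member.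

At the peroxide, at the transition state of the methoxymethyl member, O9-O8 is further along than O9-H9, and at the transition state of the pentafluoroethyl member, O9-O8 is further along than O9-H9. O9-O8 is further along than H9-O6 at the transition state of the methoxymethyl member, and O9-O8 is further along than H9-O6 at the transition state of the pentafluoroethyl member. For the moving hydrogen, H9-O6 and O9-H9 are about equally far along at the transition state of the pentafluoroethyl member.

For the bonds as a group, the mean share of their change in bond order that the several forming and breaking bonds have made at the transition state of the pentafluoroethyl member, 32%, is larger than that at the transition state of the methoxymethyl member, 26%. On how evenly they change, the synchronicity at the transition state of the pentafluoroethyl member, 0.77, is larger than that at the transition state of the methoxymethyl member, 0.71.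

At the two alkene carbons, the charge on C7 at the transition state of the methoxymethyl member, -0.20 e, is more negative than that at the transition state of the pentafluoroethyl member, -0.16 e, and the charge on C1 at the transition state of the pentafluoroethyl member, -0.07 e, is more negative than that at the transition state of the methoxymethyl member, -0.04 e. The two members are about the same in the charge on O9, the charge on H9, the charge on O8 and the charge on O6, all at the transition state.

At the end of the step, the reaction energy in electronic energy between the separate, relaxed molecules of the two sides at ωB97M-V/def2-TZVP//B3LYP-D3(BJ)/def2-SVP in the gas phase for the pentafluoroethyl member, -49.1 kcal/mol, is higher than that for the methoxymethyl member, -51.4 kcal/mol.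

A second pair of barriers closes the account: the barrier in electronic energy above the separated molecules at B3LYP-D3(BJ)/def2-SVP in the gas phase for the pentafluoroethyl member, 15.7 kcal/mol, is higher than that for the methoxymethyl member, 10.1 kcal/mol.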